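Bonds to make and break, by label, in `CC(=O)[C:1](/[CH:9]=[CH:5]\[CH:3]=[CH2:2])=[O:8]>>CC(=O)[C:1]1=[CH:9][CH:5]=[CH:3][CH2:2][O:8]1`.

The step drawn here, read from left to right, is a 6 pi electrocyclic ring closure.

C2-O8 is the new bond on the product side, and it closes the ring; no bond is drawn as gone outright. The left side is an open-chain diketone: C1 is a ketone carbon bearing O8 and an acetyl group, and its chain runs through C9, C5 and C3 to the methylene end C2, with C3 and C1 drawn cis across C5-C9. The right side is a six-membered ring with one oxygen, O8, an acetyl group on C1 and two hydrogens on C2. C1-O8 drops to a single bond, so the ketone oxygen becomes a ring ether oxygen. C2-C3 drops to a single bond, and C5-C9 drops to a single bond. C3-C5 rises to a double bond, and C9-C1 rises to a double bond.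

Electronic energies in the gas phase are used throughout; the geometries come from B3LYP-D3(BJ)/def2-SVP and stay the same at both levels; a reaction energy is the difference between the reactant and the product, each at its lowest located minimum. The reaction energy of this step is -2.7 kcal/mol at B3LYP-D3(BJ)/def2-SVP, -0.8 kcal/mol at B3LYP-D3(BJ)/def2-TZVP, a shift of +1.9 kcal/mol. Among the 178 steps counted for this class, the median shift is +2.9 kcal/mol, with eight of ten between +2.0 kcal/mol and +3.5 kcal/mol; this step, one of those counted, lies under that span. For a further step of this class, add 2.9 kcal/mol to its reaction energy at B3LYP-D3(BJ)/def2-SVP to estimate the one at B3LYP-D3(BJ)/def2-TZVP, give or take 0.9 kcal/mol, as far as that span reaches from the median; the margin tells how well the one level can stand in for the other in this class, not how accurate either is. This step by the rule: -2.7 kcal/mol plus 2.9 kcal/mol comes to 0.2 kcal/mol, where B3LYP-D3(BJ)/def2-TZVP gives -0.8 kcal/mol, 1.0 kcal/mol away, outside the margin.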